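The bonds to be made and broken are read from `C[C:2]#[N+:7][CH-:1]/[C:5](C)=[N:3]/c1cccc([N+](=O)[O-])c1>>C[c:2]1[n:7][cH:1][c:5](C)[n:3]1-c1cccc([N+](=O)[O-])c1`. C2-N3 is the one new bond. No bond breaks outright in this step; three others change their order. C1-C5 rises to a double bond. C5-N3 drops to a single bond. C2-N7, a triple bond as drawn, drops to a double bond.

The reactant is an open chain of five atoms. C2 carries a methyl group and is triply bonded to N7, which bears a formal positive charge. N7 is joined to C1, a carbon with one hydrogen and a formal negative charge. C1 is joined to C5, which carries the other methyl group and is doubly bonded to N3. N3 carries a phenyl ring with a nitro group meta to the point of attachment. C2 and N3 are the two ends of this chain, so the new bond joins them and a ring closes.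

The product is an imidazole, a five-membered aromatic ring with two nitrogen atoms. N3 is bonded there to three atoms: C2, C5 and the aryl carbon. N7 carries no substituent and is bonded to C2 and C1. C1 keeps its hydrogen, and the formal charges on N7 and C1 are gone. The nitro group is drawn the same way on both sides.

How high is the barrier to this closure?

No structure was relaxed in a solvent: each number there rests on single points at the gas-phase geometries and is set against the gas phase; energies are electronic, at B3LYP-D3(BJ)/def2-SVP, the barrier counted from the minimum at the reactant end of the path; 0.5 kcal/mol or less counts as about the same. The calculation gives this closure a barrier of 1.5 kcal/mol in the gas phase. With the conductor-like model, acetonitrile raises the barrier by 1.1 kcal/mol; toluene raises it by 0.6 kcal/mol. With SMD, acetonitrile raises the barrier by 1.1 kcal/mol; toluene raises it by 0.6 kcal/mol. For each solvent the two continuum models, the conductor-like one and SMD, give barriers within 0.5 kcal/mol of each other. The charges are IAO charges. The labelled atoms are, as drawn, the chain atoms C1, C2, C5, N3 and N7, and at them C2-N3 forms, C1-C5 rises to a double bond, C5-N3 drops to a single bond and C2-N7 drops to a double bond. Signs aside, the labelled atoms bear about as much charge at the transition state as at the reactant end of the path. Take 100 steps computed alike whose labelled atoms bear about as much charge, signs aside, at the transition state: acetonitrile in the conductor-like model lowers the barrier in 46 of them, leaves it about the same in 36 and raises it in 18; this step is among the 18 with the higher barrier; in SMD acetonitrile raises this step's barrier.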